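`CC(C)/[CH:1]=[S+:8]/[O-:3].FC(F)(F)[CH:4]=[CH2:9]`

The sulfine carbon C1 carries an isopropyl group and one hydrogen. The alkene carbon C4 carries a trifluoromethyl group and one hydrogen, and its neighbour C9 is a plain methylene end with two hydrogens. The sulfine is `CC(C)/C=[S+]/[O-]`, the alkene is `C=CC(F)(F)F`, and the reaction as drawn is `CC(C)/[CH:1]=[S+:8]/[O-:3].FC(F)(F)[CH:4]=[CH2:9]>>CC(C)[C@@H:1]1[S:8][O:3][CH2:9][C@H:4]1C(F)(F)F`.

As drawn, from left to right, this step is a 1,3-dipolar cycloaddition of a sulfine (a thiocarbonyl oxide) to an alkene.

On the sulfine, C1 is double-bonded to S8, S8 bears a formal plus charge, and O3, joined to S8, bears a formal minus charge. The three atoms C1, S8 and O3 make a chain with carbon at one end and oxygen at the other. The alkene offers its two carbons, C4 and C9, joined by a double bond. Two bonds form in this step: C1-C4 joins carbon to carbon, and O3-C9 joins the oxygen of the sulfine to the methylene end of the alkene. C1-S8 drops to a single bond, and C4-C9 drops to a single bond. S8-O3 is drawn as a single bond on both sides of the arrow. The formal charges on S8 and O3 are gone in the product.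

Going round the product `CC(C)[C@@H:1]1[S:8][O:3][CH2:9][C@H:4]1C(F)(F)F`, we meet a ring of five atoms: C1, S8, O3, C9 and C4, in that order, with sulfur and oxygen side by side. The isopropyl group stays on C1 and the trifluoromethyl group stays on C4, so the two groups end up on neighbouring ring carbons. C9 remains a methylene, now bonded to O3 and C4. S8 now has two neighbours, C1 and O3. C1 and C4 are both stereocentres in the product, each drawn with a defined configuration, and each keeps its one hydrogen. At the transition state the reacting atoms form a ring of five atoms, and its shape is exo.

Counted from the complex of the two partners, the energies are electronic, at B3LYP-D3(BJ)/def2-SVP in the gas phase; how far a bond has come is measured by the share made of its change in Wiberg bond order from end to end of the path. 14.9 kcal/mol up to the saddle point, -38.1 kcal/mol from end to end of the path. At the saddle point C1-C4 measures 2.32 Å (bond order 0.34) and O3-C9 measures 2.02 Å (bond order 0.40).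

At the saddle point the two forming bonds have come 37% of their way on the mean; its class, 299 steps computed alike, has a median of 37%, with eight of ten from 33% to 39%: this step lies inside that span. Halved at the median of their reaction energies, -30.6 kcal/mol, these steps show a median of 36% at the saddle points of the more downhill half and of 38% in the other half: in this class the bonds have come less far at the saddle points of the more downhill steps; this step is of the more downhill half. Beside two other classes computed alike, from the most downhill on, each with its median reaction energy and the median of how far the bonds have come at its saddle points: a 1,3-dipolar cycloaddition of an azide to an alkyne, 145 steps: -66.6 kcal/mol, 22%; this step's class, 299 steps: -30.6 kcal/mol, 37%; an azide-tetrazole ring closure, 382 steps: +0.9 kcal/mol, 36%. Within 4 points of the median of this step's class: there lie eight of ten or more of its steps, and so much a next step of the class has to allow for; less far the more downhill that next step is. The def2-SVP basis is too small for the bonds of oxidised sulfur. On the same geometries the more reliable ωB97M-V/def2-TZVP gives this step a barrier of 23.5 kcal/mol and a reaction energy of -32.2 kcal/mol. At ωB97M-V/def2-TZVP the median reaction energy for this step's class would be about -27 kcal/mol in place of -30.6 kcal/mol. At ωB97M-V/def2-TZVP the median reaction energy for the azide-tetrazole ring closure would be about -5 kcal/mol in place of +0.9 kcal/mol, so over half of the steps counted for it are downhill, not uphill.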